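In `C[C:2]1=[C:3](C2CCC2)[CH2:1]S[CH2:8]1>>C[c:2]1[c:3](C2CCC2)[cH:1]s[cH:8]1.[H][H]`, the bonds to be made and broken are H1-H8, which forms, and H1-C1 and C8-H8, which break.

As drawn, from left to right, this step is a loss of dihydrogen from a five-membered ring (a 1,4-elimination across the ring).

What is the reactant? `C[C:2]1=[C:3](C2CCC2)[CH2:1]S[CH2:8]1` is a five-membered ring of one sulfur and four carbons, with the carbon-carbon double bond drawn between C2 and C3.

Where do the departing hydrogens sit? C1 and C8 are the two methylene carbons, each bonded to the sulfur and each carrying two hydrogens. H1 is one of the pair on C1, and H8 is one of the pair on C8.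

What sits on the other two ring carbons? C2 bears a methyl group and is bonded to C8; C3 bears a cyclobutyl group and is bonded to C1.

What is new in the products? `C[c:2]1[cH:8]s[cH:1][c:3]1C1CCC1` is a thiophene, and `[H][H]` is the dihydrogen made from H1 and H8. In the ring, C1-C3 rises to a double bond, C2-C8 rises to a double bond, and C3-C2 drops to a single bond. C1 and C8 now bear one hydrogen each.

Electronic energies in the gas phase, barriers from the reactant at its lowest located minimum; both levels on geometries from B3LYP-D3(BJ)/def2-SVP. At M06-2X/def2-TZVP this step's barrier is 64.5 kcal/mol, at ωB97M-V/def2-TZVP 63.4 kcal/mol: a move by -1.1 kcal/mol. Over 266 steps of the class, computed alike, that change has a median of -1.1 kcal/mol; its middle eight tenths run from -1.7 kcal/mol to -0.9 kcal/mol: this step lies inside that span. For a next step computed alike expect the barrier at ωB97M-V/def2-TZVP within 0.6 kcal/mol of its barrier at M06-2X/def2-TZVP plus the class's median: eight of ten or more of the counted steps lay inside. Left as it stands, this step's 64.5 kcal/mol at M06-2X/def2-TZVP lies 1.1 kcal/mol from its barrier at ωB97M-V/def2-TZVP; after the median is added the sum, 63.4 kcal/mol, stands 0.0 kcal/mol away, within the allowance. The 266 steps counted include this step.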